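How far does the barrier of this reaction differ from one level of theory to the next?

Let us begin with the bonds. In `Brc1ccc(C[C:9]#[CH:2])cc1.C1CO[BH:6]O1>>Brc1ccc(C/[CH:9]=[CH:2]/[B:6]2OCCO2)cc1`, C2-B6 and C9-H6 have to be made, and B6-H6 has to be broken. C2-C9 is drawn triple on the left and double on the right. Read the labels with care: H6 leaves B6 for C9, while B6 itself ends up on C2, the end carbon of the chain. B6 stays in its five-membered ring with two oxygens and two carbons, and the bromine stays on the benzene ring.

As drawn, from left to right, this step is a hydroboration of an alkyne by a free monomeric borane, boron and hydrogen adding to one side over four centres.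

The saddle point and the minima on both sides were optimised at B3LYP-D3(BJ)/def2-SVP, and each other level here is a single point on those structures. That leaves two questions. What does going to each other level do to the barrier, and what does the barrier then come to?

Here the level is B3LYP-D3(BJ)/def2-SVP in the gas phase, energies are told in electronic energy and a barrier is measured from the separated molecules, save where something else is named.

Start with a change of basis set alone: set against B3LYP-D3(BJ)/def2-SVP, B3LYP-D3(BJ)/6-31G(d)//B3LYP-D3(BJ)/def2-SVP raises the barrier, counted from the separated molecules, by 1.8 kcal/mol; both barriers are in electronic energy in the gas phase. The next level keeps that basis set and brings in another functional: set against B3LYP-D3(BJ)/def2-SVP, M06-2X/6-31G(d)//B3LYP-D3(BJ)/def2-SVP moves the barrier, counted from the separated molecules, by 0.3 kcal/mol: the two values count as about the same; both barriers are in electronic energy in the gas phase. Last comes a level with both a new functional and a new basis set: set against B3LYP-D3(BJ)/def2-SVP, PBE0-D3(BJ)/def2-TZVP//B3LYP-D3(BJ)/def2-SVP lowers the barrier, counted from the separated molecules, by 2.3 kcal/mol; both barriers are in electronic energy in the gas phase.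

Now for the heights themselves, starting from the level of the geometry and keeping the same order. Keeping the structures of the saddle point and of the minima on both sides as B3LYP-D3(BJ)/def2-SVP gave them, the barrier in electronic energy above the separated molecules in the gas phase is 29.5 kcal/mol at B3LYP-D3(BJ)/def2-SVP, 31.3 kcal/mol at B3LYP-D3(BJ)/6-31G(d), 29.8 kcal/mol at M06-2X/6-31G(d) and 27.2 kcal/mol at PBE0-D3(BJ)/def2-TZVP.

What about the whole step, from the two molecules on the left to the one on the right? Here the calculation has a reaction energy that comes to -54.1 kcal/mol in electronic energy between the separate, relaxed molecules of the two sides at B3LYP-D3(BJ)/def2-SVP in the gas phase. Beside it stands a reaction energy that comes to -54.2 kcal/mol in electronic energy between the separate, relaxed molecules of the two sides at B3LYP-D3(BJ)/6-31G(d)//B3LYP-D3(BJ)/def2-SVP in the gas phase. Next comes a reaction energy that comes to -52.3 kcal/mol in electronic energy between the separate, relaxed molecules of the two sides at M06-2X/6-31G(d)//B3LYP-D3(BJ)/def2-SVP in the gas phase. Finally there is a reaction energy that comes to -54.6 kcal/mol in electronic energy between the separate, relaxed molecules of the two sides at PBE0-D3(BJ)/def2-TZVP//B3LYP-D3(BJ)/def2-SVP in the gas phase.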